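`O=[C:7]=[CH:6]Cl.C1COC(C[CH:9]=[O:2])O1`

The question is how high the barrier lies when four ketenes, differing only in the group on C6, close a four-membered lactone ring with one aldehyde, and which other quantity changes along with that barrier.

In the ketene `O=[C:7]=[CH:6]Cl`, the carbon C6 carries a hydrogen and a chlorine. Its neighbour C7 is the central ketene carbon, doubly bonded to C6 and to the terminal oxygen. In `O=C=CF` a fluorine takes the place of that chlorine, in `CC=C=O` a methyl group, and in `O=C=CBr` a bromine. The partner is the same aldehyde in all four, `[O:2]=[CH:9]CC1OCCO1`. Its carbonyl carbon C9 bears a hydrogen and a methylene group, which leads to a five-membered ring with two oxygens, and its carbonyl oxygen is O2.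

The chloro member stands for the shared reaction: `O=[C:7]=[CH:6]Cl.C1COC(C[CH:9]=[O:2])O1>>O=[C:7]1[C@@H:6](Cl)[C@H:9](CC2OCCO2)[O:2]1`. Two bonds form, C6-C9 and C7-O2, and they close a ring of C6, C7, O2 and C9. C6-C7 drops to a single bond, and so does C9-O2. The varied group therefore sits directly on a ring atom, next to C7. As drawn, the members fall into two groups: the chloro, fluoro and bromo members have a halogen on C6, and the methyl member has a carbon there.

The forecaster reasoned that the decisive event would be the approach of O2 to C7. It expected that a group making C7 poorer in electrons would lower the barrier, and that a donor would raise it. The forecaster thought that the methyl group would push electron density into the ketene. The forecaster judged that all three halogens would withdraw electron density through the bonds, and that this pull would outweigh their lone-pair donation. It expected that the pull would weaken from fluorine through chlorine to bromine. The forecaster concluded that the barriers would rise from fluoro through chloro and bromo to methyl.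

As for the numbers, energies are given in electronic energy at ωB97M-V/def2-TZVP//B3LYP-D3(BJ)/def2-SVP in the gas phase, unless something else is named, and a barrier is counted from the separated molecules. For the ranking of the four members, the blind forecast that the barriers would rise in the order the fluoro member, the chloro member, the bromo member and the methyl member holds as far as the calculation tells them apart: in rising order of the barrier in electronic energy above the separated molecules at ωB97M-V/def2-TZVP//B3LYP-D3(BJ)/def2-SVP in the gas phase: the fluoro member, 10.0 kcal/mol; the chloro member, 15.3 kcal/mol, and the bromo member, 15.8 kcal/mol, about the same; the methyl member, 21.8 kcal/mol. The calculation gives a range of 11.8 kcal/mol between the lowest and the highest value of the barrier in electronic energy above the separated molecules at ωB97M-V/def2-TZVP//B3LYP-D3(BJ)/def2-SVP in the gas phase in the series.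

Next comes the overall reaction, from the two molecules to the lactone: in rising order of the reaction energy in electronic energy between the separate, relaxed molecules of the two sides at ωB97M-V/def2-TZVP//B3LYP-D3(BJ)/def2-SVP in the gas phase: the fluoro member, -47.7 kcal/mol; the chloro member, -41.1 kcal/mol; the bromo member, -39.9 kcal/mol; the methyl member, -35.5 kcal/mol.

Does the reaction energy go along with the barrier here?

Among the four members, in every pair that differs in both, the lower barrier in electronic energy above the separated molecules at ωB97M-V/def2-TZVP//B3LYP-D3(BJ)/def2-SVP in the gas phase goes with the lower reaction energy between the separate, relaxed molecules of the two sides.

The remaining question concerns the two new bonds at the transition state. Along the new carbon-carbon bond, in rising order of the length of C6-C9 at the transition state: the methyl member, 2.37 Å, and the chloro member, 2.39 Å, and the bromo member, 2.40 Å, about the same; the fluoro member, 2.46 Å. Along the new carbon-oxygen bond, in rising order of the length of C7-O2 at the transition state: the bromo member, 1.66 Å; the chloro member, 1.73 Å, and the fluoro member, 1.74 Å, and the methyl member, 1.74 Å, about the same.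

The same two bonds can also be followed by their electron count, and the bond orders are of Wiberg's kind, in the IAO basis, at B3LYP-D3(BJ)/def2-SVP. C6-C9 stands at 28% of its change in bond order at the transition state of the chloro member, and C6-C9 stands at 23% of its change in bond order at the transition state of the fluoro member. Likewise, C6-C9 stands at 31% of its change in bond order at the transition state of the methyl member, and C6-C9 stands at 28% of its change in bond order at the transition state of the bromo member. For the carbon-oxygen bond, in rising order of the share of its change in bond order that C7-O2 has made at the transition state: the chloro member, 45%, and the fluoro member, 45%, and the methyl member, 45%, about the same; the bromo member, 52%.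

Each saddle point can now be placed on its path: the transition state of the chloro member is early, the transition state of the fluoro member is early, and the transition state of the methyl member is early. Of the bromine compound, the calculation finds that the transition state of the bromo member is central.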